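`C/[CH:8]=[C:1](\[OH:2])[CH2:4]C#N`

Look at the ring in which the bonds change: three atoms, C1, C4 and C8, are what the reacting atoms form at the saddle point. Let me show you where that triangle comes from. The reactant is `C/[CH:8]=[C:1](\[OH:2])[CH2:4]C#N`. In it C1 carries the hydroxyl oxygen O2, is drawn with a double bond to C8, and holds the methylene carbon C4, which in turn carries the cyano group. The product is `[H]/[O+:2]=[C-:1]\[CH:8](C)[CH2:4]C#N`. What has happened to C4? It has moved over by one position. C4-C1 breaks, and C4-C8 forms. In the drawings, C1-C8 drops to a single bond and C1-O2 rises to a double bond. C1 is left with two neighbours, O2 and C8, and is drawn with a formal negative charge beside a formal positive charge on O2. C8 now holds its methyl group, its hydrogen, C1 and C4.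

The whole step, written out, is `C/[CH:8]=[C:1](\[OH:2])[CH2:4]C#N>>[H]/[O+:2]=[C-:1]\[CH:8](C)[CH2:4]C#N`. You can see that C4, with its cyano group, passes from one end of the old double bond to the other, and that is the triangle.

Now the questions for today. How high is the barrier for this shift? How much does that number move when the energy is taken at other levels on the same set of optimised structures? And what about the reaction energy?

One convention before any energy: unless something else is named, an energy here is an electronic energy at B3LYP-D3(BJ)/def2-SVP in the gas phase, and a barrier is counted from the minimum at the reactant end of the path.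

Take the barrier, then. In the calculation, the barrier in electronic energy above the minimum at the reactant end of the path in the gas phase, always with the saddle point and the minima on both sides as optimised at B3LYP-D3(BJ)/def2-SVP, comes to 83.8 kcal/mol at B3LYP-D3(BJ)/def2-SVP, 84.1 kcal/mol at B3LYP/def2-SVP, 83.1 kcal/mol at M06-2X/def2-TZVP and 81.9 kcal/mol at ωB97M-V/def2-TZVP.

Next, the two ends of the path. At the geometry's own level you get a reaction energy in electronic energy between the minima at the two ends of the path at B3LYP-D3(BJ)/def2-SVP in the gas phase that comes to 53.8 kcal/mol. Leaving out the dispersion term gives a reaction energy in electronic energy between the minima at the two ends of the path at B3LYP/def2-SVP//B3LYP-D3(BJ)/def2-SVP in the gas phase that comes to 54.2 kcal/mol. The third level yields a reaction energy in electronic energy between the minima at the two ends of the path at M06-2X/def2-TZVP//B3LYP-D3(BJ)/def2-SVP in the gas phase that comes to 53.1 kcal/mol. The fourth returns a reaction energy in electronic energy between the minima at the two ends of the path at ωB97M-V/def2-TZVP//B3LYP-D3(BJ)/def2-SVP in the gas phase that comes to 50.5 kcal/mol.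

What are the shifts in the barrier, level by level, in that same order? To begin, set against B3LYP-D3(BJ)/def2-SVP, B3LYP/def2-SVP//B3LYP-D3(BJ)/def2-SVP moves the barrier, counted from the minimum at the reactant end of the path, by 0.3 kcal/mol, which counts as about the same, both in electronic energy in the gas phase. Then, set against B3LYP-D3(BJ)/def2-SVP, M06-2X/def2-TZVP//B3LYP-D3(BJ)/def2-SVP moves the barrier, counted from the minimum at the reactant end of the path, by 0.7 kcal/mol, which counts as about the same, both in electronic energy in the gas phase. Finally, set against B3LYP-D3(BJ)/def2-SVP, ωB97M-V/def2-TZVP//B3LYP-D3(BJ)/def2-SVP lowers the barrier, counted from the minimum at the reactant end of the path, by 1.9 kcal/mol, both in electronic energy in the gas phase.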